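I start with the drawing: `[CH:4]#[N+:5][NH-:1].C/[CH:6]=[CH:7]\CC#N>>C[C@H:6]1[NH:1][N:5]=[CH:4][C@H:7]1CC#N`. C4 carries one hydrogen and is triply bonded to N5. N5 sits in the middle with a formal positive charge. N1 carries one hydrogen and a formal negative charge. On the other molecule, C6 bears a methyl group and C7 bears a cyanomethyl group, so the cyano group stands one methylene away from the reacting carbon. The alkene is drawn cis. As drawn, from left to right, this step is a 1,3-dipolar cycloaddition of a nitrile imine to an alkene. Two bonds must form: C4-C7 and N1-C6. C7-C6 drops to a single bond. C4-N5 goes from a triple to a double bond as drawn. The product ring has five atoms.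

How high is the climb? The forecaster judged the dipole to be high in energy and strongly nucleophilic. It reasoned that a small frontier gap should ease the climb. The forecaster thought the alkene almost unbiased electronically. It assumed that the methylene would insulate the cyano group. The forecaster argued that two substituents on the alkene would add some cost over bare ethylene.

And the energy of the whole step? The forecaster reasoned that two new sigma bonds would replace the alkene pi bond and the weak pi system of the dipole. It expected a very favourable balance from that exchange. The product would keep a carbon-nitrogen double bond. The forecaster judged that the substituents would do little to the overall balance.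

Time to commit. Before any energy, a note to myself: unless something else is named, an energy here is an electronic energy at ωB97M-V/def2-TZVP on geometries from B3LYP-D3(BJ)/def2-SVP in the gas phase and a barrier is counted from the separated molecules. The climb comes out as a barrier of 7.9 kcal/mol at ωB97M-V/def2-TZVP//B3LYP-D3(BJ)/def2-SVP in the gas phase, in electronic energy, above the separated molecules. The blind forecast of 12.0 kcal/mol for the barrier in electronic energy above the separated molecules at ωB97M-V/def2-TZVP//B3LYP-D3(BJ)/def2-SVP in the gas phase lies 4.1 kcal/mol over the calculated value.

Now I move the zero to the minimum that the two molecules form. Counted that way, I write down a barrier of 14.0 kcal/mol at ωB97M-V/def2-TZVP//B3LYP-D3(BJ)/def2-SVP in the gas phase, in electronic energy, above the complex of the two partners. Counted from the complex of the two partners the barrier in electronic energy at B3LYP-D3(BJ)/def2-SVP in the gas phase is 8.5 kcal/mol higher than counted from the separated molecules. The depth of the complex is no sharp number here: in a double-zeta basis close partners borrow each other's basis functions, and that lowers both the complex and the transition state by a few kcal/mol against the separated molecules.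

Next I hold the geometries still and change the method. Side by side, the barrier in electronic energy above the separated molecules in the gas phase, always with the saddle point and the minima on both sides as optimised at B3LYP-D3(BJ)/def2-SVP, comes to 4.3 kcal/mol at B3LYP-D3(BJ)/def2-SVP, 10.8 kcal/mol at B3LYP/6-31G(d), 5.2 kcal/mol at M06-2X/6-31G(d), 9.0 kcal/mol at M06-2X/def2-TZVP and 7.9 kcal/mol at ωB97M-V/def2-TZVP. I take the shifts one at a time. With B3LYP-D3(BJ)/def2-SVP as the reference, B3LYP/6-31G(d)//B3LYP-D3(BJ)/def2-SVP gives a barrier, counted from the separated molecules, that is 6.5 kcal/mol higher, in electronic energy in the gas phase. I go on to the next entry in the row. With B3LYP-D3(BJ)/def2-SVP as the reference, M06-2X/6-31G(d)//B3LYP-D3(BJ)/def2-SVP moves the barrier, counted from the separated molecules, by no more than 0.9 kcal/mol, in electronic energy in the gas phase: the two values count as about the same. One shift remains. With B3LYP-D3(BJ)/def2-SVP as the reference, M06-2X/def2-TZVP//B3LYP-D3(BJ)/def2-SVP gives a barrier, counted from the separated molecules, that is 4.7 kcal/mol higher, in electronic energy in the gas phase.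

I close on where the step leads. The step has a -69.0 kcal/mol reaction energy at ωB97M-V/def2-TZVP//B3LYP-D3(BJ)/def2-SVP in the gas phase, in electronic energy, between the separate, relaxed molecules of the two sides. The blind forecast of -55.0 kcal/mol for the reaction energy in electronic energy between the separate, relaxed molecules of the two sides at ωB97M-V/def2-TZVP//B3LYP-D3(BJ)/def2-SVP in the gas phase lies 14.0 kcal/mol over the calculated value. The path has a -61.2 kcal/mol reaction energy at ωB97M-V/def2-TZVP//B3LYP-D3(BJ)/def2-SVP in the gas phase, in electronic energy, between the minima at the two ends of the path. The geometry's method gives a -53.7 kcal/mol reaction energy at B3LYP-D3(BJ)/def2-SVP in the gas phase, in electronic energy, between the minima at the two ends of the path.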